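Take the two rings as drawn, `[CH:2]1=[CH:7][C@H:8](c2ccoc2)[N:4]=[N:9][CH2:3]1` and `CC(=O)[C@@H:8]1[CH:7]=[CH:2][CH2:3][N:9]=[N:4]1`. Each is a six-membered ring with two neighbouring nitrogens. N4 and N9 share a double bond, C8 sits on N4, C3 sits on N9, and C7 and C2 carry the carbon-carbon double bond between them. Where is the difference? It sits on C8, an atom that loses a bond in this step: one member carries a 3-furyl ring there, the other an acetyl group. What must happen to the ring? C8-N4 breaks, C3-N9 breaks, and N9-N4 leaves as dinitrogen. C8-C7 rises to a double bond, C2-C3 rises to a double bond, N9-N4 rises to a triple bond, and C7-C2 drops to a single bond. What remains is a diene carrying the group at its end.

From the structures alone, what would you say about the group on C8? The forecaster reasoned that both groups could conjugate with the forming double bond at C8. It thought the 3-furyl ring would delocalize only modestly. The forecaster expected the carbonyl of the acetyl group to accept electron density from the developing p-orbital at C8 very effectively. It reasoned that the acetyl group would also weaken C8-N4 in the reactant. The forecaster concluded that the acetyl member would have the lower barrier, and it guessed a definite margin for that gap.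

Barriers are counted from the reactant at its lowest located minimum; unless something else is named they are given in electronic energy, in the gas phase, at ωB97M-V/def2-TZVP//B3LYP-D3(BJ)/def2-SVP. As to the ordering of the two members, the blind forecast that the acetyl member would have the lower barrier does not hold: the barrier in electronic energy above the reactant at its lowest located minimum at ωB97M-V/def2-TZVP//B3LYP-D3(BJ)/def2-SVP in the gas phase for the 3-furyl member, 9.3 kcal/mol, is lower than that for the acetyl member, 10.9 kcal/mol. The blind forecast of 2.0 kcal/mol for the gap by which the acetyl member would lie below the other, both barriers taken in electronic energy above the reactant at its lowest located minimum at ωB97M-V/def2-TZVP//B3LYP-D3(BJ)/def2-SVP in the gas phase, came out 3.6 kcal/mol too large. In the calculation, the barrier in electronic energy above the reactant at its lowest located minimum at ωB97M-V/def2-TZVP//B3LYP-D3(BJ)/def2-SVP in the gas phase of the acetyl member lies 1.6 kcal/mol above that of the 3-furyl member.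

Now go to the transition states. Which bonds do you ask about? Start with C8-N4, the bond on the carbon that carries the group, then take C3-N9 at the other end of the ring. By bond order is meant the Wiberg bond order in the IAO basis, at B3LYP-D3(BJ)/def2-SVP. How far have these two bonds come? The two members are about the same in the mean share of their change in bond order that the two breaking bonds have made, the share of its change in bond order that C8-N4 has made and the share of its change in bond order that C3-N9 has made, all at the transition state. And where on the path do the saddle points stand? The transition state is early in both members. How evenly do the two breaking bonds change? The 3-furyl member shows a synchronicity of 0.78 at the transition state of the 3-furyl member, and the acetyl member shows a synchronicity of 0.73 at the transition state of the acetyl member.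

Where does the step end? With the diene and dinitrogen apart, the reaction energy in electronic energy between the separate, relaxed molecules of the two sides at ωB97M-V/def2-TZVP//B3LYP-D3(BJ)/def2-SVP in the gas phase for the 3-furyl member, -42.2 kcal/mol, is lower than that for the acetyl member, -39.8 kcal/mol. And the barriers once more, from the method behind the geometries? The barrier in electronic energy above the reactant at its lowest located minimum at B3LYP-D3(BJ)/def2-SVP in the gas phase for the 3-furyl member, 5.8 kcal/mol, and that for the acetyl member, 6.6 kcal/mol, are about the same.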